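`O=[C:6]1[CH:8]=[C:3](Cl)[C@H:5]1Br`

The bonds to watch are C6-C5, C6-C8, C3-C5 and C8-C3 in `O=[C:6]1[CH:8]=[C:3](Cl)[C@H:5]1Br>>O=[C:6]=[CH:8]/[C:3](Cl)=[CH:5]/Br`. C6-C5 breaks. C6-C8 rises to a double bond, C3-C5 rises to a double bond, and C8-C3 drops to a single bond. Those last three pairs of atoms stay joined throughout, and no new connection forms between atoms that were apart. On the left I see a four-membered ring holding a ketone, an alkene carbon with a chlorine, and one saturated carbon with a bromine and a hydrogen. On the right the ring has gone and an open chain remains. C6 now has a double bond to the oxygen and another to C8, C3 keeps the chlorine, and C5 keeps the bromine.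

The step drawn here, read from left to right, is an electrocyclic ring opening of a cyclobutenone to a vinylketene.

Before planning around this step, I want three things pinned down. How high is the barrier, and from which point is it counted? How far does that number move when the method for the energy changes? And where does the step end up?

Unless something else is named, an energy here is an electronic energy at ωB97M-V/def2-TZVP on geometries from B3LYP-D3(BJ)/def2-SVP in the gas phase, and a barrier is counted from the reactant at its lowest located minimum. For this ring opening, the calculation arrives at a barrier in electronic energy above the reactant at its lowest located minimum at ωB97M-V/def2-TZVP//B3LYP-D3(BJ)/def2-SVP in the gas phase that comes to 25.1 kcal/mol.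

Now the starting point of that count. One molecule goes in and one comes out. A second count starts on the path itself, and the opening then has a barrier in electronic energy above the minimum at the reactant end of the path at ωB97M-V/def2-TZVP//B3LYP-D3(BJ)/def2-SVP in the gas phase that comes to 25.1 kcal/mol.

Next comes the method for the energy. Keeping the structures of the saddle point and of the minima on both sides as B3LYP-D3(BJ)/def2-SVP gave them, the barrier in electronic energy above the reactant at its lowest located minimum in the gas phase is 21.6 kcal/mol at B3LYP-D3(BJ)/def2-SVP, 22.1 kcal/mol at B3LYP-D3(BJ)/6-31G(d), 26.5 kcal/mol at ωB97X-D/def2-SVP, 25.3 kcal/mol at ωB97X-D/def2-TZVP and 25.1 kcal/mol at ωB97M-V/def2-TZVP.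

Each of these can be set against the method that supplied the geometries. The first comparison keeps the functional and swaps the basis set. Going from B3LYP-D3(BJ)/def2-SVP to B3LYP-D3(BJ)/6-31G(d)//B3LYP-D3(BJ)/def2-SVP, in electronic energy in the gas phase, moves the barrier, counted from the reactant at its lowest located minimum, by 0.5 kcal/mol, which counts as about the same. The second changes the functional and keeps the basis set. Going from B3LYP-D3(BJ)/def2-SVP to ωB97X-D/def2-SVP//B3LYP-D3(BJ)/def2-SVP, in electronic energy in the gas phase, raises the barrier, counted from the reactant at its lowest located minimum, by 4.9 kcal/mol. The third changes both the functional and the basis set. Going from B3LYP-D3(BJ)/def2-SVP to ωB97X-D/def2-TZVP//B3LYP-D3(BJ)/def2-SVP, in electronic energy in the gas phase, raises the barrier, counted from the reactant at its lowest located minimum, by 3.7 kcal/mol.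

That leaves the far end of the path, the open chain itself.

The opening has a reaction energy of 1.1 kcal/mol in electronic energy between the minima at the two ends of the path at ωB97M-V/def2-TZVP//B3LYP-D3(BJ)/def2-SVP in the gas phase.

The geometry method gives a reaction energy of -0.5 kcal/mol in electronic energy between the minima at the two ends of the path at B3LYP-D3(BJ)/def2-SVP in the gas phase.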